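The step as drawn is `COC(=O)[C:4]1=[C:5](C(F)(F)F)[N:2](C)[C:8](=[O:9])[C:7]1=O>>COC(=O)[C:4](/[C:5](C(F)(F)F)=[N:2]/C)=[C:7]=O.[C-:8]#[O+:9]`. As drawn, from left to right, this step is a loss of carbon monoxide from a pyrrole-2,3-dione to an imidoylketene. The reactant `COC(=O)[C:4]1=[C:5](C(F)(F)F)[N:2](C)[C:8](=[O:9])[C:7]1=O` is a five-membered ring of one nitrogen and four carbons. C8 carries O9 as a doubly bonded oxygen, and its two ring neighbours are N2 and C7. N2 bears a methyl group and is singly bonded to C5. C5 bears a trifluoromethyl group and is doubly bonded to C4, which bears a methyl ester group. C7 carries a doubly bonded oxygen of its own and is singly bonded to C4. Two bonds break, N2-C8 and C8-C7, and both of them end at C8. C8 departs with O9 as carbon monoxide, `[C-:8]#[O+:9]`, drawn with a formal negative charge on C8 and a formal positive charge on O9, and C8-O9 rises to a triple bond. The other product is the open chain `C/[N:2]=[C:5](/[C:4](=[C:7]=O)C(=O)OC)C(F)(F)F`. In this chain N2-C5 rises to a double bond, C4-C5 drops to a single bond, and C7-C4 rises to a double bond. C7 in the product has two double bonds, one to C4 and one to its oxygen, and N2 has two bonds to C5 and one to its methyl group. Every barrier is taken from the reactant at its lowest located minimum; every barrier here is an electronic energy at B3LYP-D3(BJ)/def2-SVP; nothing was optimised in a solvent model: the gas-phase geometries are kept, and the energy in such a model is computed on them as they are. This step's barrier is 47.0 kcal/mol in a conductor-like polarizable continuum model of acetonitrile and 48.6 kcal/mol in the SMD (solvation model based on density) continuum model of acetonitrile; the shift with the change of model is +1.6 kcal/mol. Taking the 245 counted steps of the class together, eight of ten shifts lie from +1.3 kcal/mol to +1.9 kcal/mol, around a median of +1.6 kcal/mol; this step belongs to those counted and lies within that span. As for a further step of this class, its barrier in the conductor-like model of acetonitrile plus 1.6 kcal/mol stands for the one in the SMD model of acetonitrile, in most cases within 0.3 kcal/mol (so far does the span reach from its median); the margin takes up the spread of the shift: how near a continuum model comes to a real solvent is another matter. For the step at hand, 47.0 kcal/mol plus 1.6 kcal/mol gives 48.6 kcal/mol, the very value computed in the SMD model of acetonitrile, to the tenth; without the 1.6 kcal/mol of the rule the gap is 1.6 kcal/mol.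

How often such an estimate holds was counted on some computed cases of the class; for further cases it may hold less often.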